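How high is the barrier when this ring gives off carbon dioxide, and how far have its two breaking bonds gone at the top?

Let us begin where the forecaster began. It had the structures, the bonds that change, the level and the medium, but it could see no number from the calculation. The step as drawn is `C[c:3]1[n:8][n:5](-c2cccc(C3OCCO3)c2)[c:4](=O)[o:9]1>>C[C:3]#[N+:8][N-:5]c1cccc(C2OCCO2)c1.O=[C:4]=[O:9]`. The step drawn here, read from left to right, is a loss of carbon dioxide from a 1,3,4-oxadiazol-2(3H)-one to a nitrile imine.

Read the drawing with me first. The five-membered ring holds C3, N8, N5, C4 and O9. C3 bears the methyl group, and C4 carries the oxygen outside the ring. N5 bears the aryl ring, which has a cyclic acetal at its meta position. Two ring bonds break, C3-O9 and N5-C4. C4 and O9 leave with the outer oxygen as carbon dioxide, while C3, N8 and N5 stay together in the nitrile imine.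

The forecaster reasoned that losing the delocalization of the ring and creating a high-energy dipole would cost energy. It concluded that the transition state should lie on the late side. The forecaster argued that N5-C4 should resist stretching because lone-pair donation from nitrogen into the carbonyl would give it partial double-bond character. It reasoned that C3-O9 would be the weaker link and would stretch further. The forecaster inferred a length for each bond from that contrast. For the height, the forecaster reasoned that this loss of carbon dioxide would need strong heating. It thought that the methyl group and the aryl group would lower the barrier only mildly.

Now to the calculation, one question at a time, and the geometry comes first. The optimised ring has a C3-O9 distance of 1.36 Å at the reactant end of the path, and the transition state has a C3-O9 distance of 2.31 Å at the transition state. The forecast of 1.95 Å for C3-O9 came out 0.36 Å too short.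

Turn to the other breaking bond. The optimised ring has an N5-C4 distance of 1.38 Å at the reactant end of the path, and the transition state has an N5-C4 distance of 1.76 Å at the transition state. The forecast of 1.75 Å for N5-C4 came out 0.01 Å too short, which counts as a hit.

Lengths are one measure of progress, and bond orders are another. Bond orders are Wiberg bond orders in the IAO basis and charges are IAO charges, at B3LYP-D3(BJ)/def2-SVP. The same structure shows a C3-O9 bond order of 0.15 at the transition state and an N5-C4 bond order of 0.54. C3-O9 stands at 86% of its change in bond order, and N5-C4 stands at 53% of its change in bond order. On average the two breaking bonds stand at 70% of their change in bond order. The blind forecast that the transition state would be late holds: this is a late transition state.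

Next comes the motion across the top of the path, which has a single imaginary frequency of 341i cm-1. C3-O9 makes up 61% of the stretching of the two breaking bonds in the imaginary mode. Charge moves as well, and the oxygen in the ring is the atom to watch: the calculation has O9 with a charge of -0.30 e at the reactant end of the path, and then O9 with a charge of -0.49 e at the transition state.

That leaves your first question, the height. Barriers are counted from the minimum at the reactant end of the path; unless something else is named they are given in electronic energy, in the gas phase, at ωB97M-V/def2-TZVP//B3LYP-D3(BJ)/def2-SVP. For the whole step the calculation gives a reaction energy of 44.0 kcal/mol in electronic energy between the minima at the two ends of the path at ωB97M-V/def2-TZVP//B3LYP-D3(BJ)/def2-SVP in the gas phase. The climb to the transition state comes out as a barrier of 58.8 kcal/mol in electronic energy above the minimum at the reactant end of the path at ωB97M-V/def2-TZVP//B3LYP-D3(BJ)/def2-SVP in the gas phase. The blind forecast of 37.0 kcal/mol for the barrier in electronic energy above the minimum at the reactant end of the path at ωB97M-V/def2-TZVP//B3LYP-D3(BJ)/def2-SVP in the gas phase came out 21.8 kcal/mol too low.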